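A: The bonds to be made and broken in `CC(C)(C)[C@H]1C[C@H:8]2[N:6]=[N:3][C@@H:1]1[CH:9]=[N:2]2>>CC(C)(C)[C@H]1C[CH:8]=[N:2][CH:9]=[CH:1]1.[N:3]#[N:6]` are quickly named: C1-N3 and N6-C8 break, and no new bond forms between atoms that were apart.

B: Two breaks and nothing new. Where do the freed electrons go?

A: Into bonds that stay. N3-N6 rises to a triple bond. That nitrogen pair leaves as dinitrogen, `N#N`. C1-C9 rises to a double bond, and C8-N2 rises to a double bond as well. N2-C9 drops to a single bond.

B: What does the skeleton look like as drawn?

A: The reactant `CC(C)(C)[C@H]1C[C@@H:8]2[N:2]=[CH:9][C@H:1]1[N:3]=[N:6]2` is bicyclic, with C1 and C8 at the bridgeheads. Three bridges of two atoms each join them: N3 and N6 in one, C9 and N2 in another, and two unlabelled carbons in the third.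

B: Where does the tert-butyl group stand?

A: On the ring carbon joined to C1. The methylene carbon of that bridge is joined to C8. The bonds of these unlabelled carbons stay as drawn.

B: What is left when the nitrogen bridge has gone?

A: The other two bridges and the bridgeheads make a ring of six atoms. That ring is present in the reactant as drawn and remains in the product `CC(C)(C)[C@@H]1[CH:1]=[CH:9][N:2]=[CH:8]C1`. Read round it from C1: a double bond to C9, a single bond from C9 to N2, a double bond from N2 to C8.

B: And the stereocentres?

A: C1 and C8 are stereocentres in the reactant, and in the product each carries a double bond and is a stereocentre no more. The carbon with the tert-butyl group stays one.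

B: Do the changed bonds connect?

A: They run in one closed loop: C1, N3, N6, C8, N2, C9 and back to C1. Round that loop, a bond that gives up order alternates with a bond that takes up order.

B: How high is the barrier for all this?

A: No structure was relaxed in a solvent: each number there rests on single points at the gas-phase geometries and is set against the gas phase; energies are electronic, at B3LYP-D3(BJ)/def2-SVP, the barrier counted from the minimum at the reactant end of the path; 0.5 kcal/mol or less counts as about the same. The calculation gives this step a barrier of 9.3 kcal/mol in the gas phase.

B: For acetonitrile, the conductor-like model raises the barrier by 1.9 kcal/mol; SMD raises it by 2.4 kcal/mol.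

A: For toluene, the conductor-like model raises the barrier by 1.0 kcal/mol; SMD raises it by 1.1 kcal/mol.

B: In the conductor-like model the barrier comes out 0.9 kcal/mol higher in acetonitrile than in toluene.

A: Charges are IAO charges.

B: The labelled atoms are the bridgeheads C1 and C8, the bridge nitrogens N3 and N6, and C9 and N2 of the carbon-nitrogen bridge; at them C1-N3 and N6-C8 break, C1-C9 and C8-N2 rise to double bonds, N3-N6 rises to a triple bond and N2-C9 drops to a single bond.

A: At the transition state the labelled atoms bear about as much charge, signs aside, as at the reactant end of the path. Of every 100 steps computed alike whose labelled atoms bear about as much charge, signs aside, at the transition state, acetonitrile in the conductor-like model lowers the barrier in 51, leaves it about the same in 33 and raises it in 16: this step is one of the 16 with the higher barrier; in SMD acetonitrile raises this step's barrier.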